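`FC(F)(F)[C:2]1=[N:4][C@@H:5](c2ccccc2Cl)[CH2:1]1>>FC(F)(F)[C:2](/[N:4]=[CH:5]/c1ccccc1Cl)=[CH2:1]`

`CCC(=O)[C@H:5]1[CH2:1][C:2](C(F)(F)F)=[N:4]1>>CCC(=O)/[CH:5]=[N:4]/[C:2](C(F)(F)F)=[CH2:1]`

The two reactions drawn here belong to one class: read from left to right, each is a four-electron ring opening of a 1-azetine.

The single change between the two structures is the group on C5. In the 2-chlorophenyl member that group is a benzene ring joined to C5 through one ring carbon, with a chlorine atom on the adjacent ring carbon. In the propanoyl member it is a propanoyl group, joined to C5 through its carbonyl carbon, which also bears an ethyl group. The rest of the two reactants is identical. Each reactant holds a four-membered ring. Its atoms are C1, C2, N4 and C5: C2 and N4 are joined by a double bond, C1 is a methylene carbon between C2 and C5, and C5 bears one hydrogen and is a stereocentre. C2 carries a trifluoromethyl group. The ring opens at C1-C5: that bond breaks, and no bond forms between atoms that were unbonded. In the same step C1-C2 rises to a double bond, N4-C5 rises to a double bond, and C2-N4 drops to a single bond. The varied group sits directly on C5, a reacting atom at one end of the bond that breaks. Each product is an open chain of C1, C2, N4 and C5 with a terminal methylene at C1. Its double bond N4-C5 is drawn with C2 and the group on C5 on opposite sides, and C5 is no longer a stereocentre.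

Which barrier is the lower is said only for gaps over 1.0 kcal/mol; every barrier below is an electronic energy in the gas phase; both levels are asked on one set of geometries, optimised at B3LYP-D3(BJ)/def2-SVP; a barrier means, for both members, the height above the reactant at its lowest located minimum. At B3LYP/def2-SVP the calculation gives 26.9 kcal/mol for the 2-chlorophenyl member and 31.8 kcal/mol for the propanoyl member: the two lie 4.9 kcal/mol apart, and the 2-chlorophenyl member has the lower barrier. The 2-chlorophenyl member's barrier stands at 27.4 kcal/mol and the propanoyl member's at 31.7 kcal/mol at B3LYP-D3(BJ)/def2-SVP; the 2-chlorophenyl member's is the lower by 4.3 kcal/mol. The 2-chlorophenyl member's barrier moves by +0.5 kcal/mol from B3LYP/def2-SVP to B3LYP-D3(BJ)/def2-SVP, the propanoyl member's by -0.1 kcal/mol; the gap between the two, counted as the propanoyl member's barrier less the 2-chlorophenyl member's, changes from +4.9 kcal/mol to +4.3 kcal/mol, by 0.6 kcal/mol. For the 399 pairs counted in this class, which 336 reactions make up, a single barrier moves by a median of 0.3 kcal/mol, the gap of a pair by a median of 0.2 kcal/mol, signs left aside; eight of ten gaps keep within 0.8 kcal/mol; among the 266 pairs with a called gap at B3LYP/def2-SVP the order is the same at B3LYP-D3(BJ)/def2-SVP for 254, the other way round for none and too close to call for 12; the count holds this pair too. Turning to a further pair of the class, carry the gap over from B3LYP/def2-SVP to B3LYP-D3(BJ)/def2-SVP unchanged and allow 0.8 kcal/mol, which covers eight cases of ten; a barrier by itself moves by 0.3 kcal/mol in the median, more than a gap (0.2 kcal/mol) but less than twice as far; how true either level is lies outside these numbers. Worked on this pair: a move of 0.6 kcal/mol, within the 0.8 kcal/mol that eight of ten keep; the pair's order holds: the 2-chlorophenyl member has the lower barrier at B3LYP/def2-SVP and at B3LYP-D3(BJ)/def2-SVP.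

How often such an estimate holds was counted on some computed cases of the class; for further cases it may hold less often.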